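What could the forecaster see, and what not? It saw the drawn structures, the list of bonds that change, and nothing of any calculated number. The reactant is `[H]/[N:4]=[C:2](\C)O[CH2:9][CH:1]=[O:6]`. On the other side stand `[O+:6]#[C-:1]` and `C[C@:2]1([NH2:4])O[CH2:9]1`.

What do the drawings alone say? H1 sits on the formyl carbon C1 in the reactant and on the nitrogen N4 in the product. C1 is bonded to the methylene carbon C9 in the reactant, and in the product it keeps only O6. C9 and C2 share a bridging oxygen in the reactant, and in the product they are bonded to each other as well, which gives a three-membered ring. Two bonds form, N4-H1 and C2-C9. Two bonds break, C1-H1 and C9-C1.

How high did the forecaster set the barrier? The forecaster reasoned that loss of carbon monoxide from an aldehyde with transfer of its hydrogen usually costs a great deal. It reasoned that closing a small ring while two sigma bonds break would add to that cost. The forecaster thought the basic nitrogen would help as a receiver of H1, but it judged that the geometry would be tight.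

What lengths did it picture at the saddle point? The forecaster expected the hydrogen to be only partly handed over, with C1-H1 stretched somewhat beyond its normal length. For C2-C9 it reasoned that C9 would take on carbanion-like character as carbon monoxide departs. It thought that C9 would close onto C2 only as N4 takes up the hydrogen and C2 turns electrophilic. The distance between the two carbons was therefore expected to stay near its value in the reactant.

Where did it place the transition state? The forecaster argued that the energy balance of the step would speak for a late one. It judged that a ring closure hardly begun and a hydrogen only partly moved would pull the other way, and it concluded that the transition state should be central.

The energies at B97-D3/def2-mSVP are enthalpies in the gas phase, each side as the set optimised it, the molecules of a side together as one complex: the energies and the saddle point come from the data set of Grambow, Pattanaik and Green, which checked that the motion of the imaginary mode fits the bonds that change and reports no path followed down from the saddle point. Ours, at B3LYP-D3(BJ)/def2-SVP on the set's geometries, are the bond orders (Wiberg, IAO basis), the IAO charges and any energy named at that level.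

What has become of the hydrogen? The optimised reactant has C1-H1 measuring 1.12 Å in the reactant. At the saddle point of the five reacting atoms the calculation finds C1-H1 measuring 1.75 Å at the transition state. On this distance: the forecast of 1.25 Å for C1-H1 came out 0.50 Å too short. The new partner of H1 shows N4-H1 measuring 1.08 Å, beside N4-H1 measuring 1.02 Å in the products' complex.

How close are the two carbons of the new ring? The saddle point has C2-C9 measuring 2.03 Å at the transition state, and the forecast of 2.15 Å for C2-C9 came out 0.12 Å too long, which counts as a hit. The closed ring shows C2-C9 measuring 1.48 Å in the products' complex. The breaking carbon-carbon bond comes with C9-C1 measuring 1.53 Å in the reactant and C9-C1 measuring 2.05 Å at the transition state.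

How far has each bond come in bond order? For the hydrogen: C1-H1 has made 80% of its change in bond order, and N4-H1 has made 78% of its change in bond order. For the two carbon-carbon bonds: C9-C1 has made 50% of its change in bond order, and C2-C9 has made 31% of its change in bond order. At the transition state, C2-C9 is less advanced than C9-C1. Over all four, the four forming and breaking bonds have made 60% of their change in bond order on average at the transition state. The blind forecast that the transition state would be central holds: this is a central transition state.

What do the energies say? Between the two sides the data set has a reaction energy of 24.7 kcal/mol. The way back has a 38.8 kcal/mol reverse barrier above the products' complex. In the forward direction the saddle point stands at a barrier above the reactant that comes to 63.5 kcal/mol. As to that height, the blind forecast of 80.0 kcal/mol for the barrier came out 16.5 kcal/mol too high.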